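`C[S@:8](=[O:1])[C:4]1(c2cccnc2)CCC[CH2:6]1>>C[S:8][OH:1].c1cncc([C:4]2=[CH:6]CCC2)c1`

`CN(C)C(=O)[C:4]1([S@@:8](C)=[O:1])CCC[CH2:6]1>>CN(C)C(=O)[C:4]1=[CH:6]CCC1.C[S:8][OH:1]`

The pair shown is made of two reactions of a single class: each time, from left to right as drawn, a sulfoxide syn elimination.

A single group separates the two reactions: the 3-pyridyl member carries a 3-pyridyl ring where the dimethylcarbamoyl member carries a dimethylcarbamoyl group. The left-hand side of each reaction is one molecule, a saturated five-membered carbon ring with a methylsulfinyl substituent. In that molecule C4 is the ring carbon bonded to S8, S8 carries a methyl group and O1, and the neighbouring ring carbon C6 holds H6. The right-hand side of each reaction is two molecules. One is the carbon ring, now without S8 and H6; the other is a small molecule in which S8 carries the methyl group and O1, and O1 carries the former H6. Between the two sides H6-O1 forms, H6-C6 breaks and C4-S8 breaks, while C6-C4 rises to a double bond and the sulfur-oxygen bond, drawn double on the left-hand side, is drawn single on the right-hand side. The changed group sits directly on C4, an atom whose bonds change, on both sides: on the left-hand side C4 also bears S8, and on the right-hand side C4 is one end of the double bond. In the 3-pyridyl member a ring carbon of the pyridine binds C4; in the dimethylcarbamoyl member the carbonyl carbon does.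

Neither kind of energy has structures of its own: structures and harmonic frequencies are those of B3LYP-D3(BJ)/def2-SVP; lower means more negative or less positive, and a lower member is named only where the two differ by more than 1.0 kcal/mol; the four reaction energies are computed at B3LYP-D3(BJ)/def2-SVP for the gas phase; both reaction energies are defined alike: the difference between the separate, relaxed molecules of the two sides, with the left-hand side subtracted; the conditions behind a free energy are an ideal gas at 1 atm for each molecule, and 298.15 K; one molecule ends as two in both reactions: translation and rotation are gained at the cost of vibration, a gain of entropy that the free energy counts and the electronic energy does not. The reaction energies in electronic energy are 9.5 kcal/mol (the 3-pyridyl member) and 13.1 kcal/mol (the dimethylcarbamoyl member): a difference of 3.6 kcal/mol, and the 3-pyridyl member lies lower. Taken in free energy, the reaction energy is -5.8 kcal/mol in the 3-pyridyl member's case and -3.9 kcal/mol in the dimethylcarbamoyl member's; the 3-pyridyl member's reaction energy is the lower of the two, by 1.9 kcal/mol. Run the dimethylcarbamoyl member's reaction forwards and the 3-pyridyl member's backwards, on paper: the energy of that exchange is the dimethylcarbamoyl member's reaction energy less the 3-pyridyl member's. From electronic energy to free energy, -15.3 kcal/mol is the shift of the 3-pyridyl member's reaction energy and -17.0 kcal/mol that of the dimethylcarbamoyl member's; that takes the difference from +3.6 kcal/mol to +1.9 kcal/mol: a change of 1.7 kcal/mol. From 76 reactions of this class 80 pairs were formed and counted: one reaction energy shifts by 15.6 kcal/mol and a pair's difference by 0.8 kcal/mol (median sizes); in eight pairs out of ten the difference changes by 1.4 kcal/mol at most; a lower member is named in electronic energy in 46 pairs; in free energy that member stays lower in 36, gives way in none, and the call is too close in 10; the pairs counted for the class include this pair. On a further pair from this class, the difference in free energy can be put equal to the one in electronic energy, a rule that is off by 1.4 kcal/mol or less eight times out of ten; in 36 of the 46 ranked pairs the lower member stays the same; a difference changes by 0.8 kcal/mol in the median, a reaction energy on its own shifts by 15.6 kcal/mol: at least twice as much; whether the harmonic treatment is right in itself, these counts do not say. Carried over unchanged, this pair's difference would be off by 1.7 kcal/mol, outside the 1.4 kcal/mol allowed; in electronic energy as in free energy, the lower reaction energy belongs to the 3-pyridyl member.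

How often such an estimate holds was counted on some computed cases of the class; for further cases it may hold less often.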